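The forecaster saw the structures, the two bonds that change, the level and the medium, and it saw no number from the calculation. What lay before it was `CC[N:9]1CCCC1.C=C[CH2:2][Br:1]>>C=C[CH2:2][N+:9]1(CC)CCCC1.[Br-:1]`. As drawn, from left to right, this step is a Menshutkin reaction (an amine with an alkyl halide). Partner A is `CC[N:9]1CCCC1`, which bears N9, and partner B is `C=C[CH2:2][Br:1]`, which bears Br1 and C2. N9 is an atom of a five-membered ring and also carries an ethyl group. C2 is a methylene carbon that joins Br1 to a vinyl group. N9-C2 forms and C2-Br1 breaks, which leaves a quaternary nitrogen with a formal positive charge and a free bromide anion.

What could be said from that alone? The forecaster reasoned that the five-membered ring ties back two substituents of N9, which should leave the nitrogen open to approach. It reasoned that the vinyl group beside C2 should ease the passage through conjugation, and that bromide should leave readily. The forecaster concluded that the barrier should sit below that of a plain alkyl bromide. The forecaster argued that much nitrogen-carbon bonding must develop before charge can pass to bromine. It expected the carbon-bromine bond to be clearly stretched from its normal length. It expected the nitrogen-carbon bond to be short for such an attack, because the amine would still need good overlap. The forecaster judged that making and breaking would run to a roughly equal degree, so the transition state would be central.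

Before any geometry counts, one thing has to be settled: is there a single saddle point to speak of at all? The path runs in one stage. Then how long is the bond that has to go? The optimised structures give a C2-Br1 distance of 2.03 Å at the reactant end of the path and a C2-Br1 distance of 2.43 Å at the transition state. The forecast of 2.45 Å for C2-Br1 was 0.02 Å too long, which counts as a hit. And the bond that has to form? The structures along the path hold an N9-C2 distance of 1.53 Å at the product end of the path and an N9-C2 distance of 2.46 Å at the transition state. The forecast of 2.15 Å for N9-C2 was 0.31 Å too short. How straight is the row of three reacting atoms? The geometry has an angle N9-C2-Br1 of 163° at the transition state.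

Distances are one measure of a bond and electrons are another, and the second needs its definition. The bond orders are of Wiberg's kind, in the IAO basis and the charges are IAO charges, at B3LYP-D3(BJ)/ma-def2-SVP (with p functions on hydrogen). The calculation places N9-C2 with a bond order of 0.20 at the transition state and C2-Br1 with a bond order of 0.51. How far is that along the way? N9-C2 has covered 21% of the way to its product bond order, and C2-Br1 has covered 44% of the way to its product bond order. Breaking has thus run further than making, whereas the forecaster had expected the two to be roughly equal. On average the two forming and breaking bonds stand at 32% of their change in bond order. The blind forecast that the transition state would be central does not hold: the saddle point is early.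

What has moved between the partners by then? Partner A has given up 0.22 e of charge at the transition state, and partner B has taken up 0.22 e of charge at the transition state. Where does it sit? For the bromine atom the calculation sets Br1 with a charge of -0.18 e at the reactant end of the path beside Br1 with a charge of -0.55 e at the transition state. For the nitrogen atom it sets N9 with a charge of -0.25 e at the reactant end of the path beside N9 with a charge of -0.18 e at the transition state. Which pair of orbitals stands nearest? The gap from the HOMO of partner A to the LUMO of partner B at B3LYP-D3(BJ)/ma-def2-SVP (with p functions on hydrogen), 4.7 eV, is smaller than the gap from the HOMO of partner B to the LUMO of partner A at B3LYP-D3(BJ)/ma-def2-SVP (with p functions on hydrogen), 7.8 eV.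

Energies need their terms stated before any of them is trusted. The level is ωB97M-V/def2-TZVP//B3LYP-D3(BJ)/ma-def2-SVP (with p functions on hydrogen) in a conductor-like polarizable continuum model of acetonitrile and the energies are given in enthalpy, unless something else is named; a barrier is counted from the complex of the two partners; the geometries were optimised in that medium too. What does reaching the saddle point cost each partner? The electronic distortion energy of partner A at B3LYP-D3(BJ)/ma-def2-SVP (with p functions on hydrogen) in a conductor-like polarizable continuum model of acetonitrile, 0.4 kcal/mol, is smaller than that of partner B, 10.3 kcal/mol. And what do the distorted partners do to each other there? Their contact brings an electronic interaction energy of -10.7 kcal/mol between the two distorted partners at the transition state at B3LYP-D3(BJ)/ma-def2-SVP (with p functions on hydrogen) in a conductor-like polarizable continuum model of acetonitrile. What does the whole step deliver? The step carries a reaction energy in enthalpy between the minima at the two ends of the path at ωB97M-V/def2-TZVP//B3LYP-D3(BJ)/ma-def2-SVP (with p functions on hydrogen) in a conductor-like polarizable continuum model of acetonitrile that comes to -25.5 kcal/mol. How high is the pass, and how much does that answer depend on the method chosen? Keeping the structures of the saddle point and of the minima on both sides as B3LYP-D3(BJ)/ma-def2-SVP (with p functions on hydrogen) gave them, the barrier in enthalpy above the complex of the two partners in a conductor-like polarizable continuum model of acetonitrile is 4.2 kcal/mol at B3LYP-D3(BJ)/ma-def2-SVP (with p functions on hydrogen), 5.2 kcal/mol at B3LYP-D3(BJ)/def2-TZVP, 8.2 kcal/mol at PBE0-D3(BJ)/def2-TZVP, 10.4 kcal/mol at ωB97X-D/def2-TZVP and 10.5 kcal/mol at ωB97M-V/def2-TZVP. The blind forecast of 17.0 kcal/mol for the barrier in enthalpy above the complex of the two partners at ωB97M-V/def2-TZVP//B3LYP-D3(BJ)/ma-def2-SVP (with p functions on hydrogen) in a conductor-like polarizable continuum model of acetonitrile was 6.5 kcal/mol too high.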